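`CO[C:6]1=[N:4][C@H:2](C2OCCO2)[CH2:5]1>>CO[C:6](/[N:4]=[CH:2]/C1OCCO1)=[CH2:5]`

`CO[C:6]1=[N:4][C@H:2](c2ccco2)[CH2:5]1>>CO[C:6](/[N:4]=[CH:2]/c1ccco1)=[CH2:5]`

The two reactions shown share their class: either one, taken from left to right as drawn, is a four-electron ring opening of a 1-azetine.

One group separates the two structures: the group on C2, which is 1,3-dioxolan-2-yl in the one member and 2-furyl in the other. Note to self on those groups: the 1,3-dioxolan-2-yl group is a five-membered ring with two oxygens, bound through the carbon between them. The 2-furyl group is a five-membered ring with one oxygen and two carbon-carbon double bonds, bound through a carbon next to that oxygen.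

Left-hand side of both the 1,3-dioxolan-2-yl member and the 2-furyl member: a four-membered ring of one nitrogen and three carbons. Going round it: C2, N4, C6, C5. C6 bears a methoxy group and is double-bonded to N4, C5 is a methylene, and C2 bears one hydrogen and the varied group.

Right-hand side of both: an open chain running from the methylene end C5 through C6 and N4 to C2. C5-C2 breaks, and the ring is gone. C5-C6 rises to a double bond. N4-C2 rises to a double bond. C6-N4 drops to a single bond.

The varied group stands directly on C2 on both sides, so it sits on an atom whose bonds change: a ring carbon on the left, the carbon at the end of the chain on the right.

A difference of 1.0 kcal/mol or less is too close to call; above that, the lower reaction energy is the more negative or less positive one; at neither level is a structure relaxed again: reactants and products stand as optimised at B3LYP-D3(BJ)/def2-SVP; neither the kind of energy nor the medium changes: each number is an electronic reaction energy in the gas phase; either member's reaction energy is a difference between the reactant and the product, each at its lowest located minimum: right-hand side less left-hand side.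

For the reaction energy at B3LYP-D3(BJ)/def2-SVP the calculation returns 4.5 kcal/mol for the 1,3-dioxolan-2-yl member and -6.5 kcal/mol for the 2-furyl member; the 2-furyl member's reaction energy is the lower of the two, by 11.0 kcal/mol.

At ωB97M-V/def2-TZVP the reaction energy of the 1,3-dioxolan-2-yl member is 9.1 kcal/mol and that of the 2-furyl member 1.6 kcal/mol, so that the 2-furyl member lies 7.5 kcal/mol lower.

The 2-furyl member's reaction energy less the 1,3-dioxolan-2-yl member's equals the energy of an exchange on paper, in which the 2-furyl member's reaction runs forwards and the 1,3-dioxolan-2-yl member's backwards.

Between B3LYP-D3(BJ)/def2-SVP and ωB97M-V/def2-TZVP the shifts in reaction energy are +4.6 kcal/mol for the 1,3-dioxolan-2-yl member, +8.1 kcal/mol for the 2-furyl member; with its sign, the difference is -11.0 kcal/mol before and -7.5 kcal/mol after the change, 3.5 kcal/mol apart.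

Within the class (399 counted pairs from 336 reactions), by size, reaction energies shift by 5.2 kcal/mol in the median and differences change by 0.8 kcal/mol; eight in ten differences change by no more than 1.6 kcal/mol; 308 pairs can be ranked at B3LYP-D3(BJ)/def2-SVP, and at ωB97M-V/def2-TZVP the ranking is unchanged in 261, reversed in none and lost, as too close, in 47; this pair was itself counted.

If the pair is a new one of this class, take the difference at ωB97M-V/def2-TZVP to be its value at B3LYP-D3(BJ)/def2-SVP: within 1.6 kcal/mol of that value eight times out of ten; of the 308 ranked pairs the ranking survives in 261; for a single reaction energy the median shift is 5.2 kcal/mol, two times the difference's 0.8 kcal/mol or more; the accuracy of either level is not what these counts test.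

The rule, applied to this pair, misses by 3.5 kcal/mol, outside the 1.6 kcal/mol allowed; and the 2-furyl member keeps the lower reaction energy from B3LYP-D3(BJ)/def2-SVP to ωB97M-V/def2-TZVP.

How often such an estimate holds was counted on some computed cases of the class; for further cases it may hold less often.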